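`C[C:3]#[N+:8][CH2-:9].C/[CH:4]=[CH:6]\C(F)(F)F`

Reading this as a synthetic chemist, I start with what hangs on each reacting carbon. In one partner, C3 carries a methyl group and has a triple bond to N8, which is drawn with a plus sign. N8 is joined to C9, a methylene end drawn with a minus sign. C3, N8 and C9 thus make a chain with the nitrogen in the middle. C3 has no hydrogen on it, and C9 has two. In the other partner, C4 and C6 share a double bond. C4 carries a methyl group and one hydrogen, and C6 carries a trifluoromethyl group and one hydrogen.

Written out in full, the step is `C[C:3]#[N+:8][CH2-:9].C/[CH:4]=[CH:6]\C(F)(F)F>>C[C:3]1=[N:8][CH2:9][C@H:6](C(F)(F)F)[C@@H:4]1C`.

The step drawn here, read from left to right, is a 1,3-dipolar cycloaddition of a nitrile ylide to an alkene.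

The drawing tells us what has to change. Two bonds form, C3-C4 and C9-C6, and C4-C6 drops to a single bond. The product holds a ring of five atoms, one of them nitrogen. In that product, C3 still has its methyl group and is double-bonded to N8, while C9 stands between N8 and C6 as a ring methylene. The drawing gives no energies and no distances along the way, and those are what a chemist planning this step wants to see.

Two conventions apply to everything below. What follows is electronic energy at B3LYP-D3(BJ)/def2-SVP in the gas phase, with each barrier counted from the complex of the two partners, wherever nothing else is named. Likewise, the bond orders are of Wiberg's kind, in the IAO basis.

The atoms to watch are C3 and C4 on one side, and C9 and C6 on the other. 2% of the way along the stretch of the path in which the bonds change, the electronic energy at B3LYP-D3(BJ)/def2-SVP in the gas phase lies 1.8 kcal/mol above the complex of the two partners; C3-C4 measures 2.78 Å (bond order 0.06), C9-C6 measures 3.06 Å (0.04).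

Where does the transition state lie? 41% of the stretch of the path in which the bonds change lies before the transition state.

What do C3-C4 and C9-C6 look like at that point? 41% of the way along the stretch of the path in which the bonds change, the electronic energy at B3LYP-D3(BJ)/def2-SVP in the gas phase lies 4.7 kcal/mol above the complex of the two partners; C3-C4 measures 2.38 Å (bond order 0.24), C9-C6 measures 2.62 Å (0.18).

How high is the climb to that transition state? The calculation finds a barrier that comes to 4.7 kcal/mol in electronic energy above the complex of the two partners at B3LYP-D3(BJ)/def2-SVP in the gas phase, and beside it stands a barrier that comes to 6.1 kcal/mol in electronic energy above the complex of the two partners at ωB97M-V/def2-TZVP//B3LYP-D3(BJ)/def2-SVP in the gas phase.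

Does the transition state count as early or late? Early or late is judged here by the bond orders: on average the two forming bonds have come 22% of their way at the transition state (early under 40%, late over 60%), which makes it early; the place on the way, in per cent of the stretch, is a second measure. The path has a single stage.

Now back to C3-C4 and C9-C6 once more. 76% of the way along the stretch of the path in which the bonds change, the electronic energy at B3LYP-D3(BJ)/def2-SVP in the gas phase lies 18.6 kcal/mol below the complex of the two partners; C3-C4 measures 1.92 Å (bond order 0.76), C9-C6 measures 2.10 Å (0.70). At 76% of that stretch the path is not yet at its end: the energy there lies 49.3 kcal/mol above the minimum at the product end of the path. For the step as a whole, the calculation arrives at a reaction energy of -67.9 kcal/mol in electronic energy between the minima at the two ends of the path at B3LYP-D3(BJ)/def2-SVP in the gas phase. For steps of this kind the more reliable ωB97M-V/def2-TZVP puts the reaction energy about 8 kcal/mol lower than B3LYP-D3(BJ)/def2-SVP does, which would make it about -76 kcal/mol for this step.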